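As drawn, the open-chain reactant `C/[CH:9]=[C:7](O)/[C:4](O)=[N:5]\N` is a chain of four reacting atoms, C9, C7, C4 and N5. C9 carries a methyl group and one hydrogen. C7 and C4 each carry a hydroxyl group, and N5 carries an amino group. In the reactant C9 is doubly bonded to C7, C7 is singly bonded to C4, and C4 is doubly bonded to N5. The product `C[C@H:9]1[N:5](N)[C:4](O)=[C:7]1O` is a four-membered ring in which the same substituents remain on the same atoms. One bond forms: C9-N5 closes the ring. Along the chain, C7-C9 drops to a single bond, C4-C7 rises to a double bond, and C4-N5 drops to a single bond. No bond breaks.

From the structures alone, the forecaster reasoned that closing so small a ring should compress the ring angles and give up the conjugation of the open chain. It reasoned that the hydroxyl and amino groups would do nothing much to ease a thermal closure of this kind, and on this reasoning it expected a high activation energy. The forecaster thought the product would lie above the reactant in energy, and that the methyl-bearing terminus would have to twist strongly at the saddle point, so it expected a transition state resembling the ring. The forecaster pictured ring closure, shift of the bond orders and twist of the termini as one event, so that no intermediate should appear.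

Two conventions are needed for the walk along the path. For the energies, barriers are counted from the minimum at the reactant end of the path; unless something else is named they are given in electronic energy, in the gas phase, at B3LYP-D3(BJ)/def2-SVP. For the bonding, bond orders are Wiberg bond orders in the IAO basis.

The quantity to watch throughout is the separation of the two chain ends, C9 and N5. Near the reactant end, at 2% of the stretch of the path in which the bonds change the electronic energy at B3LYP-D3(BJ)/def2-SVP in the gas phase is 41.7 kcal/mol above the minimum at the reactant end of the path, with C9-N5 at 2.65 Å (bond order 0.11). The next matter is the location of the saddle point: the transition state comes at 50% of the stretch of the path in which the bonds change. On that location, the blind forecast that the transition state would be late does not hold: judged by how far the bond changes have come, the transition state is central. For the ring-closing bond itself, C9-N5 reaches half of its change at 52% of the stretch of the path in which the bonds change.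

At the top of the path the calculation gives a barrier in electronic energy above the minimum at the reactant end of the path at B3LYP-D3(BJ)/def2-SVP in the gas phase that comes to 61.1 kcal/mol. A single-point treatment on the same geometry yields a barrier in electronic energy above the minimum at the reactant end of the path at ωB97M-V/def2-TZVP//B3LYP-D3(BJ)/def2-SVP in the gas phase that comes to 63.9 kcal/mol. The blind forecast of 40.0 kcal/mol for the barrier in electronic energy above the minimum at the reactant end of the path at B3LYP-D3(BJ)/def2-SVP in the gas phase lies 21.1 kcal/mol under the calculated value.

Beyond the saddle point the same two atoms remain the thing to look at, now on the product side, where at 75% of the stretch of the path in which the bonds change the electronic energy at B3LYP-D3(BJ)/def2-SVP in the gas phase is 53.9 kcal/mol above the minimum at the reactant end of the path, with C9-N5 at 1.96 Å (bond order 0.72). Concerning the profile as a whole, the blind forecast that the path would run in one stage holds: the path has a single stage.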